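In `CN=[C:4]=[N:5]C1OCCO1.C[C:7](=[O:9])[OH:1]>>C/N=[C:4](/[NH:5]C1OCCO1)[O:9][C:7](C)=[O:1]`, the bonds to be made are N5-H1 and C4-O9, and the bond to be broken is O1-H1. As drawn, from left to right, this step is an addition of a carboxylic acid to a carbodiimide over a ring of six, giving the O-acylisourea.

The left side holds two molecules. One is acetic acid: O9 is its carbonyl oxygen, attached to C7, and O1 is its hydroxyl oxygen, which carries H1. The other is a carbodiimide, with C4 as the central carbon, doubly bonded to N5 on one side and to a second nitrogen on the other. That second nitrogen carries a methyl group. N5 carries a saturated ring of five atoms, two of them oxygen. The ring carbon bonded to N5 stands between those two oxygen atoms and also carries one hydrogen.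

The right side holds one molecule, built from every atom of both partners. In it, the former H1 stands on N5, and N5-C4 drops to a single bond. C4 is bonded to O9, to N5 and to the nitrogen with the methyl group, with the double bond now to that nitrogen alone. O9 stands between C4 and C7, and O9-C7 drops to a single bond. C7-O1 rises to a double bond, and O1 is the carbonyl oxygen on the product side. Each of the three species is drawn neutral, with no formal charge.

Throughout this class two molecules become one; the level is B3LYP-D3(BJ)/def2-SVP in the gas phase, for geometries and harmonic frequencies too; for both reaction energies the reactant side's energy is taken off the product side's: a difference between the separate, relaxed molecules of the two sides; free energies are for ideal gases at 298.15 K, each species at 1 atm. This step has an electronic reaction energy of -19.9 kcal/mol; in free energy it stands at -4.2 kcal/mol: a correction of +15.7 kcal/mol. The entropy term alone comes to +13.9 kcal/mol: the product is one molecule where two moved and turned freely, and that motion is now vibration; zero-point energy and thermal enthalpy make up the other +1.8 kcal/mol of the correction. Across all classes, over 22,021 computed steps in which two molecules become one (none larger than 28 non-hydrogen atoms), the corrections have their median at +18.1 kcal/mol; +16.1 kcal/mol to +19.7 kcal/mol holds four in five; for a similar step of a class not counted here: add 18.1 kcal/mol to its electronic reaction energy; margin 2.0 kcal/mol. The margin is too narrow for some kinds of joining, though, whose correction is only about 15 kcal/mol. Counting this class alone, 49 steps give a median correction of +15.1 kcal/mol, four in five between +14.5 kcal/mol and +16.5 kcal/mol; this step lies inside that range. The finer rule puts the reaction energy in free energy of a further step of the class at its electronic reaction energy plus 15.1 kcal/mol, margin 1.4 kcal/mol, that range's farthest reach from its median; the two margins come from how far the corrections scatter; the error of the level itself is in neither. On this step, by the count of molecules alone, -19.9 kcal/mol plus 18.1 kcal/mol gives -1.8 kcal/mol, 2.4 kcal/mol from the computed -4.2 kcal/mol: outside the count's margin of 2.0 kcal/mol. The class's rule, worked likewise: -19.9 kcal/mol plus 15.1 kcal/mol gives -4.8 kcal/mol, 0.6 kcal/mol from the computed -4.2 kcal/mol, inside the class's margin of 1.4 kcal/mol; the nearer estimate is the class's.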